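`[BH3-:4][NH3+:7].FC(F)[C:5](c1ccccc1Cl)=[O:2]`

One group changes and nothing else: the group on C5 is 2-chlorophenyl in one ketone, `O=C(c1ccccc1Cl)C(F)F`, and 1,3-dioxolan-2-yl in the other, `O=C(C(F)F)C1OCCO1`. The other reactant is the same in both, `[BH3-][NH3+]`. I draw the two reactions with labels. One is `[BH3-:4][NH3+:7].FC(F)[C:5](c1ccccc1Cl)=[O:2]>>[BH2:4][NH2:7].FC(F)[C@H:5](c1ccccc1Cl)[OH:2]`. The other is `[BH3-:4][NH3+:7].FC(F)[C:5](C1OCCO1)=[O:2]>>[BH2:4][NH2:7].FC(F)[C@H:5](C1OCCO1)[OH:2]`.

Now I read the drawings. C5 carries O2, a difluoromethyl group and the varied group. B4 holds H4 and N7 holds H7. H4 has to pass from B4 to C5, and H7 from N7 to O2. Two bonds form, H4-C5 and H7-O2. Two bonds break, B4-H4 and H7-N7. C5-O2 drops to a single bond. The varied group stands directly on C5, an atom that gains a bond. That is as close to the reacting atoms as a group can stand.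

I have three open questions. What does the swap do to the barrier? How far has each of the four bonds come at each saddle point? Where does each step end?

The barrier comes first, and I fix the convention for it: barriers are counted from the separated molecules; unless something else is named they are given in electronic energy, in the gas phase, at ωB97M-V/def2-TZVP//B3LYP-D3(BJ)/def2-SVP. In the calculation, going from the 2-chlorophenyl member to the 1,3-dioxolan-2-yl member lowers the barrier in electronic energy above the separated molecules at ωB97M-V/def2-TZVP//B3LYP-D3(BJ)/def2-SVP in the gas phase by 5.7 kcal/mol, from 1.6 kcal/mol to -4.1 kcal/mol.

Now the two saddle points, one bond at a time. I fix the scale for that too: the bond orders are of Wiberg's kind, in the IAO basis, at B3LYP-D3(BJ)/def2-SVP. The group stands on C5. I start with H4-C5, the new bond on that atom. In the optimised structures, H4-C5 at the transition state of the 2-chlorophenyl member, 1.42 Å, is shorter than that bond at the transition state of the 1,3-dioxolan-2-yl member, 1.46 Å. Its progress comes next: the share of its change in bond order that H4-C5 has made at the transition state of the 1,3-dioxolan-2-yl member, 34%, is smaller than that at the transition state of the 2-chlorophenyl member, 42%.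

H4 arrives from B4. I turn to B4-H4, the bond it leaves. Computed, B4-H4 at the transition state of the 2-chlorophenyl member, 1.37 Å, is longer than that bond at the transition state of the 1,3-dioxolan-2-yl member, 1.33 Å. On the scale of bond order, the share of its change in bond order that B4-H4 has made at the transition state of the 1,3-dioxolan-2-yl member, 36%, is smaller than that at the transition state of the 2-chlorophenyl member, 46%.

Now the other hydrogen, H7, on its way from N7 to O2. I take the breaking bond. The saddle points show an H7-N7 distance of 1.12 Å at the transition state of the 2-chlorophenyl member and an H7-N7 distance of 1.09 Å at the transition state of the 1,3-dioxolan-2-yl member. For its progress, the share of its change in bond order that H7-N7 has made at the transition state of the 2-chlorophenyl member, 28%, is larger than that at the transition state of the 1,3-dioxolan-2-yl member, 19%. Then the forming bond at the far end of that transfer: the share of its change in bond order that H7-O2 has made at the transition state of the 1,3-dioxolan-2-yl member, 19%, is smaller than that at the transition state of the 2-chlorophenyl member, 30%.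

I look inside each member in turn. At the transition state of the 2-chlorophenyl member, H7-O2 is less advanced than B4-H4, and at the transition state of the 2-chlorophenyl member, B4-H4 is further along than H7-N7. At the transition state of the 1,3-dioxolan-2-yl member, H7-O2 is less advanced than B4-H4, and B4-H4 is further along than H7-N7 at the transition state of the 1,3-dioxolan-2-yl member. For the hydrogen on its way to O2, at the transition state of the 1,3-dioxolan-2-yl member, H7-O2 and H7-N7 are about equally far along.

Where do the saddle points lie on the path? The transition state is early in both members.

Where does each step end? By the calculation, the reaction energy in electronic energy between the separate, relaxed molecules of the two sides at ωB97M-V/def2-TZVP//B3LYP-D3(BJ)/def2-SVP in the gas phase for the 1,3-dioxolan-2-yl member, -32.8 kcal/mol, is lower than that for the 2-chlorophenyl member, -30.0 kcal/mol.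

One distance remains, the one I have left open. In the optimised structures, H7-O2 at the transition state of the 1,3-dioxolan-2-yl member, 1.52 Å, is longer than that bond at the transition state of the 2-chlorophenyl member, 1.42 Å.

Does the H7-O2 distance go along with the barrier here?

In this pair the lower barrier in electronic energy above the separated molecules at ωB97M-V/def2-TZVP//B3LYP-D3(BJ)/def2-SVP in the gas phase goes with the longer H7-O2 distance at the transition state.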